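`COc1ccc([C:4](=O)[O:9]/[CH:7]=[CH:2]\[C:3](C)=[O:1])cc1`

We begin with the two bonds that matter on this board, O1-C4 and O9-C4, in the step `COc1ccc([C:4](=O)[O:9]/[CH:7]=[CH:2]\[C:3](C)=[O:1])cc1>>COc1ccc([C:4](=O)[O:1]/[C:3](C)=[CH:2]\[CH:7]=[O:9])cc1`. O1-C4 forms and O9-C4 breaks, so the acyl group on C4, with its methoxyphenyl ring, moves from O9 to O1. As drawn, from left to right, this step is a 1,5-shift of an acyl group between the two oxygens of an enol ester of a 1,3-dicarbonyl compound. Along the chain between the two oxygens, the drawing shows further changes: C7-O9 rises to a double bond, O1-C3 drops to a single bond, C3-C2 rises to a double bond and C2-C7 drops to a single bond. The methyl group stays on C3 throughout.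

How high is the saddle point between these two structures? And once we have a height, which height is it? Does it stay put when we pass from bare electronic energy to enthalpy and free energy? Does it stay put when we move the zero of the count? We leave those questions open for now and fix our terms.

What follows is electronic energy at ωB97M-V/def2-TZVP on geometries from B3LYP-D3(BJ)/def2-SVP in the gas phase wherever nothing else is named, with each barrier counted from the reactant at its lowest located minimum. On those terms we write down a barrier in electronic energy above the reactant at its lowest located minimum at ωB97M-V/def2-TZVP//B3LYP-D3(BJ)/def2-SVP in the gas phase that comes to 21.7 kcal/mol. Zero-point energy comes next, and the calculation gives a barrier in electronic energy with zero-point energy above the reactant at its lowest located minimum at ωB97M-V/def2-TZVP//B3LYP-D3(BJ)/def2-SVP in the gas phase that comes to 20.7 kcal/mol.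

By the enthalpy of activation we mean the heat taken up in going from the reactant to the saddle point at constant pressure, with the thermal motion of the molecule counted in. For that kind of energy we have a barrier in enthalpy above the reactant at its lowest located minimum at ωB97M-V/def2-TZVP//B3LYP-D3(BJ)/def2-SVP in the gas phase that comes to 20.3 kcal/mol.

Free energy is the next entry on the board, and there we find a barrier in free energy (harmonic, 1 atm) above the reactant at its lowest located minimum at ωB97M-V/def2-TZVP//B3LYP-D3(BJ)/def2-SVP in the gas phase that comes to 21.8 kcal/mol. The low modes then get their own treatment, which brings us to a barrier in free energy (low modes after Grimme, 1 atm) above the reactant at its lowest located minimum at ωB97M-V/def2-TZVP//B3LYP-D3(BJ)/def2-SVP in the gas phase that comes to 21.5 kcal/mol. Now we change the standard state, and the entry reads as a barrier in free energy (low modes after Grimme, 1 M) above the reactant at its lowest located minimum at ωB97M-V/def2-TZVP//B3LYP-D3(BJ)/def2-SVP in the gas phase that comes to 21.5 kcal/mol. Back in the harmonic treatment, the same standard state gives a barrier in free energy (harmonic, 1 M) above the reactant at its lowest located minimum at ωB97M-V/def2-TZVP//B3LYP-D3(BJ)/def2-SVP in the gas phase that comes to 21.8 kcal/mol.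

From where do we count? Each entry so far starts at the reactant in its lowest minimum. The minimum at the reactant end of the path is a starting point of its own, and from there the calculation has a barrier in electronic energy above the minimum at the reactant end of the path at ωB97M-V/def2-TZVP//B3LYP-D3(BJ)/def2-SVP in the gas phase that comes to 17.5 kcal/mol.

Where does the step lead? The path closes with a -0.3 kcal/mol reaction energy in electronic energy between the minima at the two ends of the path at B3LYP-D3(BJ)/def2-SVP in the gas phase. It also carries a 0.4 kcal/mol reaction energy in electronic energy between the minima at the two ends of the path at ωB97M-V/def2-TZVP//B3LYP-D3(BJ)/def2-SVP in the gas phase.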